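The groups around the reacting atoms can be read directly off the drawn reaction, `C[C:8](=[O:3])/[CH:6]=[CH:9]\[O:4][C:1](=O)c1ccc(C#N)cc1>>C/[C:8]([O:3][C:1](=O)c1ccc(C#N)cc1)=[CH:6]/[CH:9]=[O:4]`. The step drawn here, read from left to right, is a 1,5-shift of an acyl group between the two oxygens of an enol ester of a 1,3-dicarbonyl compound. The reactant holds a ketone and an enol ester on one chain of carbons. C8 is the ketone carbon: it bears the methyl group and the doubly bonded oxygen O3, and it is joined to C6. C6 and C9 share the double bond of the chain, and each bears one hydrogen. C9 carries the ester oxygen O4, which links it to the acyl carbon C1. C1 bears a second oxygen, doubly bonded and without a label, and a benzene ring with a cyano group para to C1. As drawn, C8 and O4 stand on the same side of the double bond between C6 and C9, and the chain O3, C8, C6, C9, O4 has a ketone oxygen at one end and an ester oxygen at the other.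

Two of the six bond changes are at the acyl carbon: the O3-C1 bond forms and the O4-C1 bond breaks. The other four lie in the chain. C8-C6 rises to a double bond and O3-C8 drops to a single bond; C9-O4 rises to a double bond and C6-C9 drops to a single bond. The drawn structures fix which bonds differ between the two sides and leave open the order of these changes. In the product, C8 bears the methyl group, the ester oxygen O3 and a double bond to C6, with O3 and C9 on the same side of that double bond, and C9 is an aldehyde carbon with O4 as its carbonyl oxygen.

Counted from the reactant at its lowest located minimum; in this class one molecule passes through the saddle point; all at B3LYP-D3(BJ)/def2-SVP, geometries and harmonic frequencies too, as an ideal gas at 298.15 K and 1 atm. From electronic to Gibbs free energy a barrier adds three changes: zero-point energy, thermal enthalpy, and entropy times minus the temperature. 18.6 kcal/mol in electronic energy, 18.5 kcal/mol in free energy: a correction of -0.1 kcal/mol. 213 reactions of the class are counted: their median correction is +0.7 kcal/mol, and four of five run from -0.2 kcal/mol to +1.6 kcal/mol; here it lies inside that range. For a further reaction of the class: its electronic barrier plus 0.7 kcal/mol, margin 0.9 kcal/mol: enough in at least four of five counted reactions. Here: 18.6 kcal/mol plus 0.7 kcal/mol makes 19.3 kcal/mol, against 18.5 kcal/mol computed: 0.8 kcal/mol apart, inside the margin.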